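`[H]/N=C(/[N:6]=[CH2:12])[C:4](C)=[C:5](N)[NH2:11]>>[H]/N=C1/[N:6]([CH3:12])[C:4]1(C)/[C:5](N)=[N:11]/[H]` is the first reaction, `[H]/N=[C:1]([C:14]#N)/[N:2]=[C:8](/C)[CH:15]=[O:10]>>C[C:8]1([N:2]=[C:1]=N)[O:10][CH:15]1[C:14]#N` the second reaction. Which of the two has the higher barrier, the hydrogen shift from nitrogen to carbon that closes an aziridine or the cyano shift from carbon to carbon that closes an epoxide, and is the gap between them the same in electronic energy and in free energy?

Notes on the first reaction, reactant side: `[H]/N=C(/[N:6]=[CH2:12])[C:4](C)=[C:5](N)[NH2:11]`. The chain hangs on one unlabelled carbon, which carries three things: an imine nitrogen with its own hydrogen, the nitrogen N6, and the carbon C4. N6 is double-bonded to C12, a terminal methylene carbon with two hydrogens. C4 carries a methyl group and is double-bonded to C5. C5 carries two amino groups. One stays unlabelled, the other is N11, and H11 is one of the two hydrogens on N11. The molecule is an open chain. Hydrogen count: one on the imine nitrogen, two on C12, three on the methyl group, two on each amino group, which makes ten bonds to hydrogen.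

What changes. H11 leaves N11 and lands on C12: N11-H11 breaks and C12-H11 forms. N6 bonds to C4: C4-N6 forms. The bonds in between shift along: C5-N11 rises to a double bond, C5-C4 drops to a single bond, C12-N6 drops to a single bond. H11, N11, C5, C4, N6 and C12 are the reacting atoms, and at the saddle point they form a ring of six.

Product side: `[H]/N=C1/[N:6]([CH3:12])[C:4]1(C)/[C:5](N)=[N:11]/[H]`. N6, C4 and the unlabelled carbon now make a three-membered ring, an aziridine whose ring carbon keeps its imine outside the ring. C12 has become a methyl group on N6. C4 is quaternary: its methyl group, the two ring bonds, and C5. C5 is now the carbon of an amidine, with the untouched amino group and the imine nitrogen N11. There at the end and absent at the start: the ring, the methyl group on nitrogen, the amidine. Gone: the methylene imine and the diamino alkene.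

Now the second reaction, reactant side: `[H]/N=[C:1]([C:14]#N)/[N:2]=[C:8](/C)[CH:15]=[O:10]`. C1 carries an imine nitrogen with a hydrogen, the cyano group through C14, and N2. N2 is double-bonded to C8. C8 carries a methyl group and the aldehyde carbon C15, which has one hydrogen and a double bond to O10. Again an open chain. Hydrogen count: one on the imine nitrogen, three on the methyl group, one on C15, which makes five bonds to hydrogen.

What changes. The cyano group moves as a whole from C1 to C15: C1-C14 breaks and C15-C14 forms. O10 bonds to C8: C8-O10 forms. Along the chain, C1-N2 rises to a double bond, C8-N2 drops to a single bond, C15-O10 drops to a single bond. C14, C1, N2, C8, O10 and C15 are the reacting atoms, and at the saddle point they form a ring of six.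

Product side: `C[C:8]1([N:2]=[C:1]=N)[O:10][CH:15]1[C:14]#N`. C8, O10 and C15 make a three-membered ring, an epoxide. C8 keeps its methyl group and N2, C15 keeps its hydrogen and now bears the cyano group. C1 is double-bonded to a nitrogen on either side, a carbodiimide unit. The aldehyde and the chain imine are gone.

Alike, off the drawings: both reactants are open chains with an imine nitrogen that bears a hydrogen. Both reactions form two bonds and break one. Both products hold a three-membered ring with one heteroatom and a quaternary ring carbon with a methyl group. Unlike: the group that migrates is a hydrogen atom in one and a cyano group in the other, the ring heteroatom is nitrogen in one and oxygen in the other, and amino groups appear in the hydrogen shift alone. Read off the drawings, one or more of the bonds that form or break in the first reaction end at a hydrogen atom, in the second reaction none does; both start from one molecule and end as one.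

Each barrier is counted from the minimum at the reactant end of the path; all stand at ωB97M-V/def2-TZVP on geometries from B3LYP-D3(BJ)/def2-SVP in the gas phase. A frequency calculation at B3LYP-D3(BJ)/def2-SVP gives the zero-point and thermal terms; the temperature is 298.15 K. For the first reaction, in kcal/mol: 51.1 in electronic energy, 47.2 with zero-point energy, 46.7 as an enthalpy, 47.9 as a free energy (harmonic, 1 atm), 47.7 as a free energy (low modes after Grimme, 1 M). For the second reaction, in kcal/mol: 55.2 in electronic energy, 53.0 with zero-point energy, 52.9 as an enthalpy, 53.5 as a free energy (harmonic, 1 atm), 53.4 as a free energy (low modes after Grimme, 1 M). From 1 atm to 1 M neither free-energy barrier moves: in each reaction one species becomes one saddle point. What is left of the last step once the standard state is set aside, -0.2 in the first reaction and -0.1 kcal/mol in the second, is the low modes' treatment after Grimme.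

For the two ring closures, zero-point energy shifts the first reaction's barrier by -3.9 and the second reaction's by -2.2 kcal/mol; 1.7 kcal/mol lies between the two steps, and the lower one is the first reaction's. With the hydrogen counts from the drawings in hand, above 2,500 cm-1 the first reaction has ten modes in the reactant and nine at the saddle point, the second five and five; in both the first count equals the number of bonds to hydrogen atoms. N11-H11 is the bond to hydrogen that breaks, and the modes above 2,500 cm-1 move the first reaction's barrier by -5.3 and the second's by +0.1 kcal/mol: the first reaction's part is the lower by 5.4 kcal/mol; all other modes together move the first's by +1.4 and the second's by -2.3 kcal/mol. Hydrogen shift against cyano shift: the zero-point step is the lower where a hydrogen is among the atoms whose bonds form or break, as in 79 of 100 pairs of this kind. The modes above 2,500 cm-1 are the stretches of the bonds to hydrogen; in the first reaction the hydrogen whose bond breaks has no such stretch at the saddle point, and that stretch's zero-point energy comes off the barrier. Placed among other hydrogen shifts, the first reaction's zero-point step, -3.9 kcal/mol, lies between the first and the last tenth of the 268 reactions from one molecule, where a hydrogen goes from nitrogen to carbon: median -3.8, first and last tenth -5.5 and -2.9 kcal/mol. For the cyano shift, -2.2 kcal/mol is the second reaction's zero-point step; the 117 reactions from one molecule with no hydrogen among the atoms whose bonds form or break, whose changing bonds close a ring of six, have a median of -2.2, with the first tenth at -3.9 and the last at -0.5 kcal/mol: it lies between the two tenths. Back to the aziridine closure against the epoxide closure: the second reaction's barrier is the higher in both: by 4.1 kcal/mol in electronic energy and by 5.7 kcal/mol in free energy (low modes after Grimme, 1 M), a gap wider by 1.6 kcal/mol.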